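The bonds that have to be made and broken can be read from the labels of `C=[C:1]1C(C)[CH:5]1[NH:2][C:9](C)=O>>[H]/[N:2]=[CH:5]\C(C)[C:1](=C)[C:9](C)=O`. The steps classed with this one are steps that start from one molecule, taken from two public data sets and computed anew; they share one pattern of bonds with it: a carbon-carbon bond forms, a carbon-carbon bond breaks, a carbon-nitrogen bond breaks and a carbon-nitrogen single bond becomes a double bond. Membership goes by the changing bonds and by which of them share an atom, not by what else the molecule bears; the largest member has 10 non-hydrogen atoms. C9-C1 is the bond to be made, C1-C5 and C9-N2 are the two to be broken, and C5-N2 rises to a double bond. The reactant is built on a cyclopropane ring of three carbons: C1, which carries an exocyclic methylene group; C5, which carries one hydrogen and the nitrogen N2; and an unlabelled carbon, which carries a methyl group and one hydrogen. N2 is an amide nitrogen, bearing one hydrogen and the acetyl carbon C9, and C9 carries a methyl group and a carbonyl oxygen. At the saddle point the reacting atoms C1, C5, N2 and C9 form a ring of four atoms. The product is an open chain. Its new bonds place the acetyl group on C1, which now bears that group and the methylene group, and make C5 an imine carbon with one hydrogen, doubly bonded to N2, whose only other partner is a hydrogen. Electronic energies in the gas phase, barriers from the minimum at the reactant end of the path; both levels on geometries from B3LYP-D3(BJ)/def2-SVP. At B3LYP-D3(BJ)/def2-SVP this step's barrier is 72.6 kcal/mol, at ωB97M-V/def2-TZVP 72.2 kcal/mol: a move by -0.4 kcal/mol. Of its class 162 steps are computed alike: for them that move has a median of +2.0 kcal/mol, and eight of ten lie between -2.4 kcal/mol and +4.5 kcal/mol: this step lies inside that span. The class's median move, +2.0 kcal/mol, is smaller than the allowance, so it is the allowance that counts; take the barrier at B3LYP-D3(BJ)/def2-SVP of a next step computed alike and add the median of its class; the barrier at ωB97M-V/def2-TZVP should lie within 4.4 kcal/mol of that: it held in eight of ten or more of these steps. Taken as it is, this step's barrier at B3LYP-D3(BJ)/def2-SVP misses the one at ωB97M-V/def2-TZVP by 0.4 kcal/mol; with the median added the sum reads 74.6 kcal/mol and misses by 2.4 kcal/mol: within the allowance; here the barrier at B3LYP-D3(BJ)/def2-SVP taken as it is lies nearer than the sum. The 162 steps counted include this step.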